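The forecaster could see the structures, the bonds that change, the level and the medium, and it could see no number of the calculation. The step in question is `C[N+:9](=[CH2:7])[N-:1]C(=O)C(F)(F)F.CO[C:3]#[CH:2]>>CO[C:3]1=[CH:2][N:1](C(=O)C(F)(F)F)[N:9](C)[CH2:7]1`. As drawn, from left to right, this step is a 1,3-dipolar cycloaddition of an azomethine imine to an alkyne. Partner A is `[CH2:7]=[N+:9](C)[N-:1]C(=O)C(F)(F)F`, which bears N1, C7 and N9, and partner B is `[CH:2]#[C:3]OC`, which bears C2 and C3.

In partner A, N9 bears a methyl group and the formal positive charge, and it is drawn double to the methylene carbon C7. N1 is bonded to N9 and bears the formal negative charge and the trifluoroacetyl group. In partner B, C3 bears the methoxy group and C2 bears a hydrogen. Two bonds form, C7-C3 and N1-C2. C7-N9 is drawn double on the left and single on the right, and C3-C2 is drawn triple on the left and double on the right. The product is a five-membered ring that holds both nitrogens.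

The forecaster reasoned that the trifluoroacetyl group would pull charge out of N1 and leave C7 as the most reactive site of the dipole. The forecaster reasoned that the methoxy oxygen would feed the triple bond and make C2 the electron-rich end and C3 the electron-poor end. To the forecaster, the pairing of C7 with C3 and N1 with C2 would join the two electron-poor centres and the two electron-rich centres. The forecaster judged that pairing electronically unfavourable and expected a barrier above that of a well-matched pair. The forecaster argued that alkynes would be less willing partners than alkenes because their carbons would have to bend. The forecaster reasoned that the mismatch would give neither forming bond a strong head start. C7 should still reach toward the alkyne slightly ahead of the deactivated N1, and C7-C3 should be modestly shorter than N1-C2. Both bonds should stay far from their final lengths, and the triple bond should be only partly bent. The forecaster concluded that the transition state would be central.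

The energies of the path come next. Here the level is ωB97M-V/def2-TZVP//B3LYP-D3(BJ)/def2-SVP in the gas phase, energies are told in electronic energy and a barrier is measured from the separated molecules, save where something else is named. The path has a single stage, and its saddle point carries a single imaginary frequency of 343i cm-1. How high is that saddle point? In the calculation, the barrier in electronic energy above the separated molecules in the gas phase, always with the saddle point and the minima on both sides as optimised at B3LYP-D3(BJ)/def2-SVP, comes to 6.7 kcal/mol at B3LYP-D3(BJ)/def2-SVP, 12.1 kcal/mol at B3LYP/6-31G(d), 11.6 kcal/mol at M06-2X/6-311+G(d,p), 12.3 kcal/mol at ωB97X-D/6-311+G(d,p) and 12.7 kcal/mol at ωB97M-V/def2-TZVP. The blind forecast of 18.0 kcal/mol for the barrier in electronic energy above the separated molecules at ωB97M-V/def2-TZVP//B3LYP-D3(BJ)/def2-SVP in the gas phase proved 5.3 kcal/mol too high. Across the whole step comes a reaction energy of -67.8 kcal/mol in electronic energy between the separate, relaxed molecules of the two sides at ωB97M-V/def2-TZVP//B3LYP-D3(BJ)/def2-SVP in the gas phase.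

What does the saddle point cost each partner? In its geometry, the electronic distortion energy of partner B at B3LYP-D3(BJ)/def2-SVP in the gas phase, 8.8 kcal/mol, is smaller than that of partner A, 13.4 kcal/mol. Set against these costs is an electronic interaction energy of -15.4 kcal/mol between the two distorted partners at the transition state at B3LYP-D3(BJ)/def2-SVP in the gas phase. How do the frontier orbitals of the two molecules line up? Partner A has the HOMO of partner A at -6.8 eV at B3LYP-D3(BJ)/def2-SVP and the LUMO of partner A at -2.4 eV at B3LYP-D3(BJ)/def2-SVP. Partner B has the HOMO of partner B at -6.6 eV at B3LYP-D3(BJ)/def2-SVP and the LUMO of partner B at 1.3 eV at B3LYP-D3(BJ)/def2-SVP. Across the two molecules, the gap from the HOMO of partner A to the LUMO of partner B at B3LYP-D3(BJ)/def2-SVP, 8.1 eV, is larger than the gap from the HOMO of partner B to the LUMO of partner A at B3LYP-D3(BJ)/def2-SVP, 4.2 eV.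

How far apart do the reacting atoms stand at the saddle point? The optimised structure has a C7-C3 distance of 2.16 Å at the transition state. The forecast of 2.20 Å for C7-C3 proved 0.04 Å too long, which counts as a hit. The other forming bond shows an N1-C2 distance of 2.42 Å. The forecast of 2.32 Å for N1-C2 proved 0.10 Å too short, which counts as a hit. The finished ring has a C7-C3 distance of 1.51 Å at the product end of the path and an N1-C2 distance of 1.42 Å.

The electronic structure of the saddle point remains. The bond orders are of Wiberg's kind, in the IAO basis and the charges are IAO charges, at B3LYP-D3(BJ)/def2-SVP. The forming bonds carry a C7-C3 bond order of 0.31 at the transition state and an N1-C2 bond order of 0.21. The remaining pair of bonds shows a C7-N9 bond order of 1.43 and a C3-C2 bond order of 2.42. Of the stretching of the two forming bonds in the imaginary mode, C7-C3 makes up 85%. C7-C3 has made 31% of its change in bond order at the transition state, and N1-C2 has made 20% of its change in bond order. On average the two forming bonds stand at 26% of their change in bond order. The blind forecast that the transition state would be central does not hold: this is an early transition state.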